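Here is the step the forecaster looked at: `CC[C:6](=[CH2:8])[CH2:3][O:2][C:7](C(F)(F)F)=[NH:1]>>CC[C:6]([CH2:8][NH:1][C:7](C(F)(F)F)=[O:2])=[CH2:3]`. Its first thought? The forecaster reasoned that the six atoms N1, C7, O2, C3, C6 and C8 would pass their bonds round in one cyclic array. As drawn, from left to right, this step is a [3,3]-sigmatropic rearrangement of an allylic imidate to an amide (the Overman type).

What can you read off the drawing yourself? On the left, O2 is joined to C3 and to C7. C7 carries the trifluoromethyl group and a double bond to N1. C3 is joined to C6, which carries the ethyl group and a double bond to C8. On the right, N1 is bound to C8, C7 has a double bond to O2, and the double bond at C6 runs to C3. So N1-C8 forms and O2-C3 breaks. In the same step C7-O2 rises to a double bond, N1-C7 drops to a single bond, C3-C6 rises to a double bond and C6-C8 drops to a single bond.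

What would somebody make of this with no computer at hand? The forecaster reasoned that the amide should be considerably more stable than the imidate, and that the step should be strongly exothermic. From that it expected an early transition state, on the reactant side. For the two bonds, the forecaster expected O2-C3 to be moderately stretched at the saddle point, with N1-C8 still long. It reasoned that oxygen departure should run ahead of nitrogen attack. The forecaster argued that the trifluoromethyl group on C7 should weaken the oxygen-alkyl bond and lower the barrier. The forecaster guessed a free-energy barrier to suit a rearrangement that would proceed without catalysis.

Hold those thoughts, and we will take the numbers one at a time. At the saddle point the reacting atoms form a ring of six atoms, in a chair, and there you find a single imaginary frequency of 413i cm-1.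

What do the energies say? Unless something else is named, barriers are counted from the reactant at its lowest located minimum and given in free energy (harmonic, 1 atm), in the gas phase, at B3LYP-D3(BJ)/def2-TZVP//B3LYP-D3(BJ)/def2-SVP. What does the step give back from end to end? The calculation arrives at a reaction energy of -17.4 kcal/mol at B3LYP-D3(BJ)/def2-TZVP//B3LYP-D3(BJ)/def2-SVP in the gas phase, in free energy (harmonic, 1 atm), between the reactant and the product, each at its lowest located minimum. And how high is the pass between the two ends? The climb comes out as a barrier of 32.2 kcal/mol at B3LYP-D3(BJ)/def2-TZVP//B3LYP-D3(BJ)/def2-SVP in the gas phase, in free energy (harmonic, 1 atm), above the reactant at its lowest located minimum. The blind forecast of 29.0 kcal/mol for the barrier in free energy (harmonic, 1 atm) above the reactant at its lowest located minimum at B3LYP-D3(BJ)/def2-TZVP//B3LYP-D3(BJ)/def2-SVP in the gas phase turned out 3.2 kcal/mol too low.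

Next come the lengths. On the forming bond, you find N1-C8 at 1.45 Å at the product end of the path and N1-C8 at 2.22 Å at the transition state. The forecast of 2.25 Å for N1-C8 turned out 0.03 Å too long, which counts as a hit. On the breaking bond, the optimised path has O2-C3 at 1.44 Å at the reactant end of the path and O2-C3 at 2.01 Å at the transition state. The forecast of 1.98 Å for O2-C3 turned out 0.03 Å too short, which counts as a hit.

How far has each bond come, then, and what happens on the atoms? The charges are IAO charges and the bond orders are of Wiberg's kind, in the IAO basis, at B3LYP-D3(BJ)/def2-SVP. The oxygen shows a charge of -0.33 e on O2 at the reactant end of the path and a charge of -0.43 e on O2 at the transition state. The alkene end that meets the nitrogen shows a charge of -0.29 e on C8 at the reactant end of the path and a charge of -0.16 e on C8 at the transition state. The pair of bonds around C7 stands with C7-O2 with a bond order of 1.39 and N1-C7 with a bond order of 1.55. The pair around C6 stands with C3-C6 with a bond order of 1.40 and C6-C8 with a bond order of 1.49. And the two bonds that form and break? There you have N1-C8 with a bond order of 0.30 and O2-C3 with a bond order of 0.36. N1-C8 has covered 30% of the way to its product bond order, and O2-C3 has covered 61% of the way to its product bond order. How does the imaginary mode divide its motion? N1-C8 makes up 50% of the stretching of the two forming and breaking bonds in the imaginary mode, and O2-C3 makes up 50% of the stretching of the two forming and breaking bonds in the imaginary mode. Along the path the bonds change in one stage. On average the two forming and breaking bonds stand at 45% of their change in bond order at the transition state. The blind forecast that the transition state would be early does not hold: this is a central transition state.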